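Each reaction joins one azide to a terminal alkyne, and the azide is the same in both: `CC[N:6]=[N+:1]=[N-:7]`, with an ethyl group on N6, the middle nitrogen N1 and the end nitrogen N7. The trifluoromethoxy member runs as `CC[N:6]=[N+:1]=[N-:7].FC(F)(F)OC[C:9]#[CH:8]>>CC[n:6]1[n:1][n:7][c:9](COC(F)(F)F)[cH:8]1`, and the methoxymethyl member as `CC[N:6]=[N+:1]=[N-:7].COCC[C:9]#[CH:8]>>CC[n:6]1[n:1][n:7][c:9](CCOC)[cH:8]1`. In each, N6-C8 and N7-C9 are the new bonds, and the drawn product carries a triazole ring of five atoms. C8 is the terminal alkyne carbon and bears a hydrogen in both members. C9 is the other alkyne carbon and carries the side chain, and that chain is the one change. In the trifluoromethoxy member a single methylene stands on C9 and bears the oxygen of the trifluoromethoxy group, with three fluorines on the carbon beyond it. In the methoxymethyl member two methylene groups stand between C9 and the oxygen of a methoxy group. The atom next to C9 is thus a methylene carbon in both, and the change lies further off.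

The forecaster reasoned that the strongest frontier interaction would be donation from the azide into the empty orbital of the alkyne. It reasoned that anything pulling electron density out of the triple bond should lower that orbital and the barrier with it. The forecaster expected the trifluoromethoxy group to exert such a pull by induction through the one saturated carbon. The remote methoxy group would leave the alkyne almost untouched. The forecaster concluded that the trifluoromethoxy member would have the lower barrier, and it guessed a figure for the gap.

Energies are given in electronic energy at ωB97M-V/def2-TZVP//B3LYP-D3(BJ)/def2-SVP in the gas phase and a barrier is counted from the separated molecules, unless something else is named. The blind forecast that the trifluoromethoxy member would have the lower barrier holds: the barrier in electronic energy above the separated molecules at ωB97M-V/def2-TZVP//B3LYP-D3(BJ)/def2-SVP in the gas phase for the methoxymethyl member, 22.0 kcal/mol, is higher than that for the trifluoromethoxy member, 16.6 kcal/mol. On the size of the gap, the blind forecast of 1.5 kcal/mol for the gap by which the trifluoromethoxy member would lie below the other, both barriers taken in electronic energy above the separated molecules at ωB97M-V/def2-TZVP//B3LYP-D3(BJ)/def2-SVP in the gas phase, came out 3.9 kcal/mol too small. In the calculation, the barrier in electronic energy above the separated molecules at ωB97M-V/def2-TZVP//B3LYP-D3(BJ)/def2-SVP in the gas phase of the methoxymethyl member lies 5.4 kcal/mol above that of the trifluoromethoxy member.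

Next come the transition states. That of the trifluoromethoxy member has the reacting atoms in a ring of five atoms. The bonds to ask about are the two new ones, N6-C8 at the terminal carbon and N7-C9 at the carbon that carries the changed chain. Their progress is the measure here, and by bond order is meant the Wiberg bond order in the IAO basis, at B3LYP-D3(BJ)/def2-SVP. N6-C8 and N7-C9 are about equally far along at the transition state of the trifluoromethoxy member, and N6-C8 and N7-C9 are about equally far along at the transition state of the methoxymethyl member. The transition state is early in both members. The two members are about the same in the mean share of their change in bond order that the two forming bonds have made, the share of its change in bond order that N6-C8 has made, the share of its change in bond order that N7-C9 has made and the synchronicity, all at the transition state.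

The step ends in the triazoles `CCn1cc(COC(F)(F)F)nn1` and `CCn1cc(CCOC)nn1`. The reaction energy in electronic energy between the separate, relaxed molecules of the two sides at ωB97M-V/def2-TZVP//B3LYP-D3(BJ)/def2-SVP in the gas phase for the methoxymethyl member, -76.1 kcal/mol, is higher than that for the trifluoromethoxy member, -78.7 kcal/mol. One further pair of barriers remains. The barrier in electronic energy above the separated molecules at B3LYP-D3(BJ)/def2-SVP in the gas phase for the methoxymethyl member, 16.0 kcal/mol, is higher than that for the trifluoromethoxy member, 11.1 kcal/mol.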